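Question: which bonds are made and broken in `FC(F)(F)/[CH:9]=[CH:4]/[CH2:3][B:6]1OCCO1>>FC(F)(F)[C@H:9]([CH:4]=[CH2:3])[B:6]1OCCO1`, and what does the calculation give for this step? B6-C9 has to be made and B6-C3 has to be broken. As drawn, from left to right, this step is a 1,3-borotropic shift of an allylboron compound. The reactant carries a five-membered ring built from one boron, two oxygens and two methylene carbons. Its B6 has three partners: the two ring oxygens and the methylene carbon C3. C3 is bonded to C4, and C4 and C9 share a double bond, each of these two carbons bearing one hydrogen. C9 also bears the trifluoromethyl group, which stands trans to C3 across that double bond as drawn. On the product side, B6 has passed from C3 to C9. The new bond B6-C9 makes C9 a stereocentre as drawn, with four different partners: B6, C4, the trifluoromethyl group and one hydrogen. C4-C9 drops to a single bond. C3-C4 rises to a double bond. C3 has become a methylene end with two hydrogens, and C4 is the carbon between it and the stereocentre. The energies are electronic, in the gas phase; each reaction energy is taken between the reactant and the product, each at its lowest located minimum; only the level of the energy changes: the geometries are those of B3LYP-D3(BJ)/def2-SVP. At B3LYP/def2-SVP this step's reaction energy is 2.0 kcal/mol; at B3LYP-D3(BJ)/def2-SVP it is 0.7 kcal/mol: the reaction energy shifts by -1.3 kcal/mol. For this class (211 counted steps), the shift has its median at -1.9 kcal/mol; -2.9 kcal/mol to -0.8 kcal/mol holds eight of ten; among those counted, this step lies inside that span. With a further step of this class in hand, its reaction energy at B3LYP/def2-SVP less 1.9 kcal/mol stands for the one at B3LYP-D3(BJ)/def2-SVP; the margin is 1.1 kcal/mol (how far the span above reaches from its median); the margin tells how well the one level can stand in for the other in this class, not how accurate either is. For this step the rule yields 2.0 kcal/mol less 1.9 kcal/mol, that is 0.1 kcal/mol; the value computed at B3LYP-D3(BJ)/def2-SVP is 0.7 kcal/mol; 0.6 kcal/mol apart, inside the margin.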